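Notes to self on the acetyl and vinyl pair, starting from the drawings. The acetyl member is `C/[N+:2]([CH2-:5])=[CH:4]/[C:6](C)=O.C1CC1[C:7]#[CH:1]>>C[N:2]1[CH2:5][CH:1]=[C:7](C2CC2)[C@@H:4]1[C:6](C)=O` and the vinyl member is `C=C/[CH:4]=[N+:2](/C)[CH2-:5].C1CC1[C:7]#[CH:1]>>C=C[C@H:4]1[N:2](C)[CH2:5][CH:1]=[C:7]1C1CC1`. Each ylide has a methyl group on N2 and a bare methylene end at C5. Both take the alkyne `[CH:1]#[C:7]C1CC1`, with its cyclopropyl group on C7 and a hydrogen on C1. The one thing that varies is the group on C4: acetyl in one member, vinyl in the other. In the acetyl member that group joins C4 through C6. C4 is itself a reacting atom. C4-C7 forms, C5-C1 forms, and the product ring holds N2, C5, C1, C7 and C4, five atoms in all. The varied group sits right on an atom that gains a bond. In both drawn products C1 and C7 are joined by a double bond, and N2-C4 has dropped from a double to a single bond.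

The forecaster reasoned that the ylide would act as the nucleophile against this alkyne. It reasoned that the acetyl group would pull charge out of the dipole and would stabilise the separated ylide. It expected bending at C4 to cost more in the acetyl member, while the vinyl group would leave the ylide more nucleophilic and more easily bent. The forecaster concluded that the vinyl member would have the lower barrier, and it guessed a size for the gap.

What follows is electronic energy at ωB97M-V/def2-TZVP on geometries from B3LYP-D3(BJ)/def2-SVP in the gas phase, with each barrier counted from the separated molecules, wherever nothing else is named. The blind forecast that the vinyl member would have the lower barrier holds: the barrier in electronic energy above the separated molecules at ωB97M-V/def2-TZVP//B3LYP-D3(BJ)/def2-SVP in the gas phase for the acetyl member, 6.6 kcal/mol, is higher than that for the vinyl member, 1.8 kcal/mol. As to the size of the gap, the blind forecast of 2.5 kcal/mol for the gap by which the vinyl member would lie below the other, both barriers taken in electronic energy above the separated molecules at ωB97M-V/def2-TZVP//B3LYP-D3(BJ)/def2-SVP in the gas phase, came out 2.3 kcal/mol too small. Between the two members, the barrier in electronic energy above the separated molecules at ωB97M-V/def2-TZVP//B3LYP-D3(BJ)/def2-SVP in the gas phase of the acetyl member lies 4.8 kcal/mol above that of the vinyl member.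

Now the transition states. The bond orders are of Wiberg's kind, in the IAO basis, at B3LYP-D3(BJ)/def2-SVP. The group stands on C4. The bond to ask about next is C4-C7, then C5-C1. Looking at these two forming bonds, the two members are about the same in the mean share of their change in bond order that the two forming bonds have made, the share of its change in bond order that C4-C7 has made, the share of its change in bond order that C5-C1 has made and the synchronicity, all at the transition state. On the place of the saddle point along the path, the transition state is early in both members.

Next, the product end of the step, where each member has closed its ring. Here the reaction energy in electronic energy between the separate, relaxed molecules of the two sides at ωB97M-V/def2-TZVP//B3LYP-D3(BJ)/def2-SVP in the gas phase for the acetyl member, -71.6 kcal/mol, is higher than that for the vinyl member, -82.1 kcal/mol.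

Finally, the barrier in electronic energy above the separated molecules at B3LYP-D3(BJ)/def2-SVP in the gas phase for the vinyl member, -1.1 kcal/mol, is lower than that for the acetyl member, 2.9 kcal/mol.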